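Let us put the step on the board: `C[C@@H:1]1[CH2:8][C:7](c2ccccc2F)=[N:9]1>>C/[CH:1]=[N:9]/[C:7](c1ccccc1F)=[CH2:8]`. On the left we have a four-membered ring holding one nitrogen and three carbons. C1 carries a methyl group and a hydrogen, and it is bonded to N9 and to the methylene carbon C8. C7 carries a phenyl ring with a fluorine next to the point of attachment, and it is bonded to C8 and doubly bonded to N9. On the right the ring is open: C8-C1 breaks, C8-C7 rises to a double bond, N9-C1 rises to a double bond, and C7-N9 drops to a single bond.

As drawn, from left to right, this step is a four-electron ring opening of a 1-azetine.

Now the questions for the board. How high is the saddle point between these two structures? How does that figure move when we change the kind of energy we quote? From where do we start the count, and where does the step end?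

We need a convention before any figure: energies are given in electronic energy at ωB97M-V/def2-TZVP//B3LYP-D3(BJ)/def2-SVP in the gas phase, unless something else is named, and a barrier is counted from the reactant at its lowest located minimum. For this step the calculation finds a 35.6 kcal/mol barrier in electronic energy above the reactant at its lowest located minimum at ωB97M-V/def2-TZVP//B3LYP-D3(BJ)/def2-SVP in the gas phase.

Zero-point energy is the first thing we bring in, and with it we write a 33.5 kcal/mol barrier in electronic energy with zero-point energy above the reactant at its lowest located minimum at ωB97M-V/def2-TZVP//B3LYP-D3(BJ)/def2-SVP in the gas phase. Enthalpy comes next, with a 33.7 kcal/mol barrier in enthalpy above the reactant at its lowest located minimum at ωB97M-V/def2-TZVP//B3LYP-D3(BJ)/def2-SVP in the gas phase. Free energy is the next stop, and here we write a 33.0 kcal/mol barrier in free energy (harmonic, 1 atm) above the reactant at its lowest located minimum at ωB97M-V/def2-TZVP//B3LYP-D3(BJ)/def2-SVP in the gas phase. Taken on its own, going from electronic energy to free energy (harmonic, 1 atm) at B3LYP-D3(BJ)/def2-SVP in the gas phase lowers the barrier, counted from the reactant at its lowest located minimum, by 2.5 kcal/mol.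

The treatment of low modes after Grimme gives each vibration an entropy between that of a harmonic oscillator and that of a free rotor, closer to the rotor the softer the vibration, and it keeps zero-point energy and enthalpy harmonic. With that treatment the board carries a 33.2 kcal/mol barrier in free energy (low modes after Grimme, 1 atm) above the reactant at its lowest located minimum at ωB97M-V/def2-TZVP//B3LYP-D3(BJ)/def2-SVP in the gas phase. The standard state is the last thing we change, and for the harmonic treatment we write a 33.0 kcal/mol barrier in free energy (harmonic, 1 M) above the reactant at its lowest located minimum at ωB97M-V/def2-TZVP//B3LYP-D3(BJ)/def2-SVP in the gas phase. For the treatment after Grimme the entry is a 33.2 kcal/mol barrier in free energy (low modes after Grimme, 1 M) above the reactant at its lowest located minimum at ωB97M-V/def2-TZVP//B3LYP-D3(BJ)/def2-SVP in the gas phase.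

From where do we count? One molecule enters this step, so the count begins on that molecule. The path's own end is a starting point too, and there we read a 35.6 kcal/mol barrier in electronic energy above the minimum at the reactant end of the path at ωB97M-V/def2-TZVP//B3LYP-D3(BJ)/def2-SVP in the gas phase.

Where does the step lead? The step ends with a 0.2 kcal/mol reaction energy in electronic energy between the minima at the two ends of the path at ωB97M-V/def2-TZVP//B3LYP-D3(BJ)/def2-SVP in the gas phase. We also have a -3.8 kcal/mol reaction energy in electronic energy between the minima at the two ends of the path at B3LYP-D3(BJ)/def2-SVP in the gas phase.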